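On the left of `C[C@H:1](c1ccoc1)[OH:8].CC(C)[CH:3]=[O:2]>>C[C:1](c1ccoc1)=[O:8].CC(C)[CH2:3][OH:2]`, C1 of the alcohol carries a methyl group, a furan ring joined through a carbon one atom removed from the ring oxygen, the hydroxyl oxygen O8 with its hydrogen H8, and the hydrogen H1. C3 of the aldehyde carries an isopropyl group and one further hydrogen, and it is double-bonded to O2. As drawn, from left to right, this step is an uncatalysed transfer of two hydrogens from an alcohol to a carbonyl group. The hydrogen H1 leaves C1 and passes to C3: the H1-C1 bond breaks and the H1-C3 bond forms. The hydrogen H8 leaves O8 and passes to O2: the O8-H8 bond breaks and the H8-O2 bond forms. C1-O8 rises to a double bond, and C3-O2 drops to a single bond. C1 is a stereocentre in the alcohol, with four different groups, and it bears three groups in the ketone `C[C:1](=[O:8])c1ccoc1`, where the methyl group and the furan ring flank the carbonyl group. In the alcohol `CC(C)[CH2:3][OH:2]`, C3 carries two hydrogens, the former H1 among them, and O2 carries the former H8. All barriers rest on electronic energies from B3LYP-D3(BJ)/def2-SVP; a barrier is counted from the separated molecules; the geometries are those optimised in the gas phase, and a solvent model enters by single-point energies on them. In a conductor-like polarizable continuum model of acetonitrile this step's barrier is 18.3 kcal/mol; in the SMD (solvation model based on density) continuum model of acetonitrile it is 17.8 kcal/mol: a change of -0.5 kcal/mol. Among the steps counted for the class, 249 in all, the median of the shifts is -0.8 kcal/mol, and -1.0 kcal/mol to -0.5 kcal/mol is the span of eight in ten; this step belongs to those counted and lies at the upper edge of that span. For a further step that belongs to this class, the barrier in the conductor-like model of acetonitrile less 0.8 kcal/mol serves as the estimate of the one in the SMD model of acetonitrile, plus or minus 0.3 kcal/mol (so far does the span reach from its median); that margin is on the change of model alone. Taking this step as the case, 18.3 kcal/mol less 0.8 kcal/mol is 17.5 kcal/mol, while the SMD model of acetonitrile gives 17.8 kcal/mol, so that 0.3 kcal/mol lies between the two, inside the margin; the barrier in the conductor-like model of acetonitrile, left as it is, lies 0.5 kcal/mol from the value computed in the SMD model of acetonitrile. On the same geometries the more reliable ωB97M-V/def2-TZVP puts this step's gas-phase barrier 8.7 kcal/mol higher than B3LYP-D3(BJ)/def2-SVP does.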